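`CC(N)C1(N)C[C:2]1=[O:4].[H][H]`

Start with the drawing: the ketone is a three-membered ring carrying a carbonyl group. C2 is the carbonyl carbon, double-bonded to O4; its ring neighbours are a methylene and a carbon bearing an amino group and an aminoethyl side chain, whose own amino group stands on the carbon attached to the ring. The partner is dihydrogen, Ha and Hb bonded only to each other. The reaction as drawn: `CC(N)C1(N)C[C:2]1=[O:4].[H][H]>>CC(N)C1(N)C[CH:2]1[OH:4]`. A class here gathers steps in which the same bonds change; in this step a carbon-hydrogen bond forms, a hydrogen-oxygen bond forms, a hydrogen-hydrogen bond breaks and a carbon-oxygen double bond becomes a single bond; its fellow members are steps that start from two molecules, from a public data set, recomputed here. The class takes in which changing bonds share an atom and leaves out all else in a structure; in size the members go up to 9 non-hydrogen atoms. In the ketone C2 bears no hydrogen, and O4 bears nothing beyond C2. Ha-Hb breaks. C2-Hb forms at the carbon end of the carbonyl group and O4-Ha forms at its oxygen end, the two hydrogens of the partner ending on different atoms of the ketone. C2-O4 drops to a single bond. At the saddle point C2, O4, Ha and Hb make up a ring of four atoms. The product `CC(N)C1(N)C[CH:2]1[OH:4]` is an alcohol: C2 now bears Hb and the hydroxyl oxygen O4, and O4 bears Ha. The two barriers told here count from the separated molecules; in this class two molecules meet at the saddle point; all at B3LYP-D3(BJ)/def2-SVP in the gas phase, the geometries and harmonic frequencies too. The zero-point energy is the vibrational energy left at absolute zero; the saddle point's share less the starting point's is added to the electronic barrier. This step has an electronic barrier of 61.2 kcal/mol; with zero-point energy it stands at 63.7 kcal/mol: a correction of +2.5 kcal/mol. 44 of this class's steps give a median correction of +1.8 kcal/mol; their middle four fifths span +1.1 kcal/mol to +3.0 kcal/mol; the step told here lies inside that range. Adding 1.8 kcal/mol to the electronic barrier of each of these steps gave the one with zero-point energy to within 1.2 kcal/mol in at least four cases in five: the margin to keep. For this step the sum is 63.0 kcal/mol, the computed barrier 63.7 kcal/mol: a gap of 0.7 kcal/mol, inside the margin.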